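Start with what is drawn around the reacting atoms in `COC(OC)[C:5]#[C:9][CH2:2][N+:8](C)(C)[O-:3]>>COC(OC)[C:5](=[C:9]=[CH2:2])[O:3][N:8](C)C`. As drawn, from left to right, this step is a [2,3] shift of propargylamine N-oxides to O-allenyl hydroxylamines. N8 carries a formal positive charge and holds two methyl groups, the methylene carbon C2 and O3, and O3 carries the formal negative charge. C2 bears two hydrogens and links N8 to C9, one end of the triple bond C5-C9. The other end, C5, bears a carbon with two methoxy groups and one hydrogen. Along the chain, N8, C2 and C9 stand between O3 and C5. In this step C5-O3 forms and C2-N8 breaks. C9-C2 rises to a double bond, and the triple bond C5-C9 becomes a double bond. In the product C9 stands between two double bonds as the centre of an allene, with C2 as its methylene end. C5 now bears O3, and this oxygen links it to N8. N8 is now neutral, with O3 and two methyl groups on it. In the steps of this class one molecule passes through the saddle point; either barrier is a height above the reactant at its lowest located minimum; energies, harmonic frequencies and geometries are from B3LYP-D3(BJ)/def2-SVP, gas phase. The energy that vibrations keep at absolute zero, the zero-point energy, differs between starting point and saddle point: that difference is added to the electronic barrier. This step's barrier: 12.2 kcal/mol in electronic energy, 10.6 kcal/mol with zero-point energy; the correction is -1.6 kcal/mol. Four in five of 36 counted steps of the class show a correction from -1.8 kcal/mol to -1.6 kcal/mol, median -1.7 kcal/mol; this step's correction lies at the upper end of that range. The class's lesson for a further step: electronic barrier less 1.7 kcal/mol for the barrier with zero-point energy; a margin of 0.1 kcal/mol covered at least four in five counted steps. Here: 12.2 kcal/mol less 1.7 kcal/mol leaves 10.5 kcal/mol, against 10.6 kcal/mol computed: 0.1 kcal/mol apart, inside the margin. This step's electronic barrier is better taken from ωB97M-V/def2-TZVP, which on the same geometries gives 21.7 kcal/mol.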